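Start with the bonds that have to be made and broken, and read them off the reaction as drawn: `C[C@:2]1(c2cccc(C#N)c2)[CH2:4][C:7](=O)[O:8]1>>C[C:2](c1cccc(C#N)c1)=[CH2:4].O=[C:7]=[O:8]`. Which bonds break? C4-C7 breaks, and C2-O8 breaks. Which bonds are made? No two atoms that stand apart in the reactant end up bonded. C4-C2 rises to a double bond and O8-C7 rises to a double bond, so the making here happens on bonds that are already there.

Now take the reactant on its own, `C[C@:2]1(c2cccc(C#N)c2)[CH2:4][C:7](=O)[O:8]1`. It holds a four-membered ring, a lactone. Walk round that ring: C2 is bonded to C4, C4 to C7, C7 to O8, and O8 back to C2. You will see that all of the ring's bonds are on your list: two break, and two rise to double bonds.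

What does each ring atom carry? C2 bears a methyl group and an aryl ring, with a cyano group meta to the point of attachment, and C2 is the stereocentre of the reactant. C4 is a methylene carbon. C7 is the carbonyl carbon of the lactone, with its carbonyl oxygen outside the ring. O8 is the ring oxygen.

Next, count neighbours, as you can do with a pencil. C2 has four neighbours in the reactant and three in the product. C4 also goes from four to three, C7 from three to two, and O8 from two to one.

What do you get when you cut the two breaking bonds? The ring falls into two fragments. One holds C2 and C4: this is the alkene `[CH2:4]=[C:2](C)c1cccc(C#N)c1`, with the methyl group and the aryl ring on C2 and a methylene end at C4. The other holds C7, O8 and the carbonyl oxygen: this is carbon dioxide, `O=C=O`. The alkene has no stereocentre at C2. The aryl ring and its cyano group come through as drawn, and neither side carries a formal charge.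

How high is the barrier between this ring and the two fragments?

Energies are electronic, at B3LYP-D3(BJ)/def2-SVP; the barrier is counted from the minimum at the reactant end of the path; each number in a solvent rests on single points at the gas-phase geometries and is set against the gas phase; 0.5 kcal/mol or less counts as about the same. For the loss of carbon dioxide from the ring, the calculation gives a barrier of 32.4 kcal/mol in the gas phase. The conductor-like model lowers the barrier by 5.8 kcal/mol in acetonitrile and lowers it by 3.0 kcal/mol in toluene. SMD lowers the barrier by 5.6 kcal/mol in acetonitrile and lowers it by 2.7 kcal/mol in toluene. The conductor-like model and SMD lie within 0.5 kcal/mol of each other in the barrier, for each solvent. The charges are IAO charges. C2, C4, C7 and O8 are the labelled atoms, the ring atoms of the reactant as drawn; C4-C7 and C2-O8 break, and C4-C2 and O8-C7 rise to double bonds. At the transition state the labelled atoms bear 0.24 e more charge, signs aside, than at the reactant end of the path. Take 100 steps computed alike whose labelled atoms bear over 0.10 e more charge, signs aside, at the transition state: acetonitrile in the conductor-like model lowers the barrier in 64 of them, leaves it about the same in 21 and raises it in 15; this step is among the 64 with the lower barrier; in SMD acetonitrile lowers this step's barrier.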